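Start at the reactant end, with the two partners as drawn: `COC(=O)C[NH2+:3][BH3-:6].C[C:8](C(F)(F)F)=[O:7]>>COC(=O)C[NH:3][BH2:6].C[C@@H:8](C(F)(F)F)[OH:7]`.

The left partner, `[BH3-:6][NH2+:3]CC(=O)OC`, has nitrogen N3 bonded to boron B6. N3 carries a formal plus charge and B6 a formal minus charge. N3 holds two hydrogens, one of them H3, and a methylene group attached to the methyl ester. B6 holds three hydrogens, one of them H6. The other partner, `C[C:8](=[O:7])C(F)(F)F`, is a ketone: C8 is double-bonded to O7 and bears a methyl group and a trifluoromethyl group. On the right stand `[BH2:6][NH:3]CC(=O)OC`, with N3 and B6 both uncharged as drawn, and the alcohol `C[C@H:8]([OH:7])C(F)(F)F`, where C8 holds the former H6 and O7 holds the former H3.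

As drawn, from left to right, this step is a transfer of two hydrogens from an amine borane to a carbonyl group.

Two bonds must form, H3-O7 and H6-C8, and two must break, H3-N3 and B6-H6. So H6 goes from boron to carbon and H3 goes from nitrogen to oxygen. C8-O7 drops to a single bond.

For what comes, by bond order is meant the Wiberg bond order in the IAO basis. Likewise, unless something else is named, an energy here is an electronic energy at B3LYP-D3(BJ)/def2-SVP in the gas phase, and a barrier is counted from the complex of the two partners.

Look at the two hydrogens that move, H3 on N3 and H6 on B6, and at their new partners O7 and C8. 1% into the stretch of the path in which the bonds change, the electronic energy at B3LYP-D3(BJ)/def2-SVP in the gas phase stands at 3.3 kcal/mol above the complex of the two partners; H3-O7 is 1.86 Å long (bond order 0.06), H6-C8 is 2.08 Å long (0.05), H3-N3 is 1.03 Å long (0.83), B6-H6 is 1.23 Å long (0.90).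

How high is the barrier? The calculation finds a 7.5 kcal/mol barrier in electronic energy above the complex of the two partners at B3LYP-D3(BJ)/def2-SVP in the gas phase, and beside it stands an 11.5 kcal/mol barrier in electronic energy above the complex of the two partners at ωB97M-V/def2-TZVP//B3LYP-D3(BJ)/def2-SVP in the gas phase.

Where does the transition state lie? The transition state lies at 44% of the stretch of the path in which the bonds change.

How far have the bond changes come there? Judged by how far the bond changes have come, the transition state is early.

The path runs in one stage.

Compare the two bonds that break, H3-N3 and B6-H6. B6-H6 is further along than H3-N3 at the transition state.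

Now take the same four bonds, H3-O7, H6-C8, H3-N3 and B6-H6, at the top of the climb. 44% into the stretch of the path in which the bonds change, the electronic energy at B3LYP-D3(BJ)/def2-SVP in the gas phase stands at 7.5 kcal/mol above the complex of the two partners; H3-O7 is 1.44 Å long (bond order 0.24), H6-C8 is 1.41 Å long (0.39), H3-N3 is 1.11 Å long (0.64), B6-H6 is 1.36 Å long (0.53).

The point at 44% of that stretch is not the path's end: its energy stands 30.6 kcal/mol above the minimum at the product end of the path. In the calculation the step has a reaction energy in electronic energy between the minima at the two ends of the path at B3LYP-D3(BJ)/def2-SVP in the gas phase that comes to -23.1 kcal/mol.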